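I begin with the drawing: `[BH3-:7][NH3+:3].C[C:1](C)=[N:2]c1cccnc1>>[BH2:7][NH2:3].C[CH:1](C)[NH:2]c1cccnc1`. C1 carries two methyl groups and a double bond to N2. N2 carries a pyridyl ring. B7 and N3 are joined, B7 holds H7, and N3 holds H3. As drawn, from left to right, this step is a transfer of two hydrogens from an amine borane to an imine.

I commit to the bookkeeping now. Two bonds must form: H3-N2 and H7-C1. Two must break: H3-N3 and B7-H7. C1-N2 drops to a single bond.

What should the structures lead one to expect? The forecaster pictured both hydrogens moving in one concerted event. It reasoned that the hydridic H7 should go to the electrophilic C1. It reasoned that the protic H3 should go to the basic N2. The forecaster thought that two methyl groups should make C1 a slightly poorer acceptor and raise the barrier somewhat. It expected the pyridyl ring to reduce the basicity of N2, and it expected the same ring to make C1 a better hydride acceptor. The forecaster judged that these effects would roughly offset. The forecaster reasoned that adding two hydrogens to an imine should run downhill, and it thought that taking them from the amine borane should cost little. It concluded that the whole step should be exothermic.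

Now I need numbers. Unless something else is named, an energy here is an electronic energy at ωB97M-V/def2-TZVP on geometries from B3LYP-D3(BJ)/def2-SVP in the gas phase, and a barrier is counted from the separated molecules. For this saddle point the calculation finds a barrier of 12.5 kcal/mol in electronic energy above the separated molecules at ωB97M-V/def2-TZVP//B3LYP-D3(BJ)/def2-SVP in the gas phase. On the height of the climb, the blind forecast of 22.0 kcal/mol for the barrier in electronic energy above the separated molecules at ωB97M-V/def2-TZVP//B3LYP-D3(BJ)/def2-SVP in the gas phase lies 9.5 kcal/mol over the calculated value.

That is only the bare electronic energy, so I go on one kind at a time. Zero-point energy is the vibrational energy that a molecule keeps even in its lowest state. With that term included, the step has a barrier of 11.4 kcal/mol in electronic energy with zero-point energy above the separated molecules at ωB97M-V/def2-TZVP//B3LYP-D3(BJ)/def2-SVP in the gas phase. Enthalpy is my next stop, and there I find a barrier of 10.3 kcal/mol in enthalpy above the separated molecules at ωB97M-V/def2-TZVP//B3LYP-D3(BJ)/def2-SVP in the gas phase. Free energy comes after that, with a barrier of 23.5 kcal/mol in free energy (harmonic, 1 atm) above the separated molecules at ωB97M-V/def2-TZVP//B3LYP-D3(BJ)/def2-SVP in the gas phase. Going from electronic energy to free energy (harmonic, 1 atm) at B3LYP-D3(BJ)/def2-SVP in the gas phase raises the barrier, counted from the separated molecules, by 11.0 kcal/mol. I change the treatment of the low modes and reach a barrier of 23.7 kcal/mol in free energy (low modes after Grimme, 1 atm) above the separated molecules at ωB97M-V/def2-TZVP//B3LYP-D3(BJ)/def2-SVP in the gas phase. The standard state is my final change. The harmonic treatment now gives a barrier of 21.6 kcal/mol in free energy (harmonic, 1 M) above the separated molecules at ωB97M-V/def2-TZVP//B3LYP-D3(BJ)/def2-SVP in the gas phase. The Grimme treatment gives a barrier of 21.8 kcal/mol in free energy (low modes after Grimme, 1 M) above the separated molecules at ωB97M-V/def2-TZVP//B3LYP-D3(BJ)/def2-SVP in the gas phase.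

Now I follow the step to where it leads. The path has a -20.6 kcal/mol reaction energy in electronic energy between the minima at the two ends of the path at B3LYP-D3(BJ)/def2-SVP in the gas phase. The same ends show a -21.7 kcal/mol reaction energy in electronic energy between the minima at the two ends of the path at ωB97M-V/def2-TZVP//B3LYP-D3(BJ)/def2-SVP in the gas phase. The two sides show a -28.2 kcal/mol reaction energy in electronic energy between the separate, relaxed molecules of the two sides at ωB97M-V/def2-TZVP//B3LYP-D3(BJ)/def2-SVP in the gas phase. The blind forecast of -21.0 kcal/mol for the reaction energy in electronic energy between the separate, relaxed molecules of the two sides at ωB97M-V/def2-TZVP//B3LYP-D3(BJ)/def2-SVP in the gas phase lies 7.2 kcal/mol over the calculated value.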